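All right, let us draw it out: `C[Se@@:6](=[O:1])[C:4](C)(C)[CH:2](CC#N)CC#N>>C[Se:6][OH:1].C[C:4](C)=[C:2](CC#N)CC#N`. Se6 carries a methyl group and the oxygen O1, and it is bonded to C4. C4 carries two methyl groups. Its neighbour C2 carries the hydrogen H2 and two arms, each ending in a cyano group. Reading across the arrow, H2-O1 forms, and H2-C2 and C4-Se6 break. C2-C4 rises to a double bond, and Se6-O1 drops to a single bond. At the transition state the reacting atoms form a ring of five atoms. The step drawn here, read from left to right, is a selenoxide syn elimination.

How high is the climb to that saddle point? What does the same saddle point come to in other kinds of energy, at other levels and in other media? And where does the step end?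

We need one reference for all of this. The setting, unless another is named: electronic energy, ωB97M-V/def2-TZVP//B3LYP-D3(BJ)/def2-SVP, the gas phase, with a barrier measured from the reactant at its lowest located minimum. From there the calculation finds a barrier that comes to 21.7 kcal/mol in electronic energy above the reactant at its lowest located minimum at ωB97M-V/def2-TZVP//B3LYP-D3(BJ)/def2-SVP in the gas phase. With the zero-point term included we have a barrier that comes to 18.2 kcal/mol in electronic energy with zero-point energy above the reactant at its lowest located minimum at ωB97M-V/def2-TZVP//B3LYP-D3(BJ)/def2-SVP in the gas phase. Enthalpy comes next, with a barrier that comes to 18.1 kcal/mol in enthalpy above the reactant at its lowest located minimum at ωB97M-V/def2-TZVP//B3LYP-D3(BJ)/def2-SVP in the gas phase. Free energy follows, and we write down a barrier that comes to 18.4 kcal/mol in free energy (harmonic, 1 atm) above the reactant at its lowest located minimum at ωB97M-V/def2-TZVP//B3LYP-D3(BJ)/def2-SVP in the gas phase. Changing the treatment of the low modes, we reach a barrier that comes to 18.1 kcal/mol in free energy (low modes after Grimme, 1 atm) above the reactant at its lowest located minimum at ωB97M-V/def2-TZVP//B3LYP-D3(BJ)/def2-SVP in the gas phase.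

One more choice remains on the board. The standard state of a free energy is the reference concentration at which each dissolved species is taken to stand, in place of a reference pressure for a gas. Moving the harmonic free energy to that footing, we have a barrier that comes to 18.4 kcal/mol in free energy (harmonic, 1 M) above the reactant at its lowest located minimum at ωB97M-V/def2-TZVP//B3LYP-D3(BJ)/def2-SVP in the gas phase. The same footing with the low-mode treatment brings a barrier that comes to 18.1 kcal/mol in free energy (low modes after Grimme, 1 M) above the reactant at its lowest located minimum at ωB97M-V/def2-TZVP//B3LYP-D3(BJ)/def2-SVP in the gas phase.

Now the level of theory. Keeping the structures of the saddle point and of the minima on both sides as B3LYP-D3(BJ)/def2-SVP gave them, the barrier in electronic energy above the reactant at its lowest located minimum in the gas phase is 12.5 kcal/mol at B3LYP-D3(BJ)/def2-SVP, 14.9 kcal/mol at B3LYP/6-31G(d), 19.9 kcal/mol at M06-2X/6-31G(d), 17.5 kcal/mol at PBE0-D3(BJ)/def2-TZVP and 21.7 kcal/mol at ωB97M-V/def2-TZVP. We take the others one at a time against the level of the geometry. For the first, set against B3LYP-D3(BJ)/def2-SVP, B3LYP/6-31G(d)//B3LYP-D3(BJ)/def2-SVP raises the barrier, counted from the reactant at its lowest located minimum, by 2.4 kcal/mol; both barriers are in electronic energy in the gas phase. For the second, set against B3LYP-D3(BJ)/def2-SVP, M06-2X/6-31G(d)//B3LYP-D3(BJ)/def2-SVP raises the barrier, counted from the reactant at its lowest located minimum, by 7.4 kcal/mol; both barriers are in electronic energy in the gas phase. For the third, set against B3LYP-D3(BJ)/def2-SVP, PBE0-D3(BJ)/def2-TZVP//B3LYP-D3(BJ)/def2-SVP raises the barrier, counted from the reactant at its lowest located minimum, by 5.0 kcal/mol; both barriers are in electronic energy in the gas phase.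

What does a continuum around the molecule do to the climb? At B3LYP-D3(BJ)/def2-SVP, in electronic energy, a conductor-like polarizable continuum model of acetonitrile in place of the gas phase raises the barrier, counted from the reactant at its lowest located minimum, by 3.2 kcal/mol. With the second model of that medium, at B3LYP-D3(BJ)/def2-SVP, in electronic energy, the SMD (solvation model based on density) continuum model of acetonitrile in place of the gas phase raises the barrier, counted from the reactant at its lowest located minimum, by 3.2 kcal/mol. In the next medium, at B3LYP-D3(BJ)/def2-SVP, in electronic energy, a conductor-like polarizable continuum model of toluene in place of the gas phase raises the barrier, counted from the reactant at its lowest located minimum, by 1.7 kcal/mol. And with its second model, at B3LYP-D3(BJ)/def2-SVP, in electronic energy, the SMD (solvation model based on density) continuum model of toluene in place of the gas phase raises the barrier, counted from the reactant at its lowest located minimum, by 1.4 kcal/mol.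

Where does the step lead? The step ends with a reaction energy of -12.1 kcal/mol in electronic energy between the minima at the two ends of the path at B3LYP-D3(BJ)/def2-SVP in the gas phase. The path closes with a reaction energy of -10.3 kcal/mol in electronic energy between the minima at the two ends of the path at ωB97M-V/def2-TZVP//B3LYP-D3(BJ)/def2-SVP in the gas phase.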